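Which bonds change when these two molecules become one, and how do I put a number on the step?

The bonds change in a ring of five atoms, and the reaction as drawn holds all of them: `C1CC1[N+:3](=[CH2:2])[O-:6].CCN(C)[C:9]#[N:7]>>CCN(C)[C:9]1=[N:7][CH2:2][N:3](C2CC2)[O:6]1`.

The step drawn here, read from left to right, is a 1,3-dipolar cycloaddition of a nitrone to a cyano group.

Let us take the left side molecule by molecule. The nitrone has its methylene end at C2, which carries two hydrogens and is double-bonded to N3. N3 bears the formal positive charge and the cyclopropyl group, while O6, singly bonded to N3, bears the formal negative charge. The partner molecule holds the cyano group, with C9 triple-bonded to N7. C9 stands on an amine nitrogen that carries an ethyl group and a methyl group, and N7 has no substituent.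

The right side is a single molecule, and two new bonds appear in it. C2-N7 forms between the methylene end and the cyano nitrogen, and O6-C9 forms between the nitrone oxygen and the cyano carbon. Read atom by atom, the new ring runs O6, C9, N7, C2, N3 and back to O6. No link drawn on the left is gone outright. C2-N3 drops to a single bond, and the link between N7 and C9 is now drawn double. N3 and O6 carry no formal charge on the right.

The class is one in which two molecules become one; both reaction energies are taken between the separate, relaxed molecules of the two sides, the reactant side's energy being taken off the product side's; a single level serves throughout, B3LYP-D3(BJ)/def2-SVP in the gas phase, for geometries and harmonic frequencies too; 298.15 K, every species an ideal gas at 1 atm; the entropy term means minus the temperature times the entropy of the product side less that of the reactant side, so lost entropy shows as a plus.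

This step's reaction energy: -36.1 kcal/mol in electronic energy, -18.9 kcal/mol in free energy; the correction is +17.2 kcal/mol.

The entropy term alone comes to +14.3 kcal/mol: the product is one molecule where two moved and turned freely, and that motion is now vibration; the remaining +2.9 kcal/mol of the correction comes from zero-point energy and thermal enthalpy.

Over 30,148 computed steps of every class in which two molecules become one (up to 28 non-hydrogen atoms), the corrections centre on a median of +18.1 kcal/mol, with four in five between +16.0 kcal/mol and +19.8 kcal/mol; for a similar step of a class not counted here the rule by the count of molecules says: add 18.1 kcal/mol to its electronic reaction energy; margin 2.1 kcal/mol. That count is mostly of cycloadditions, though, and a whole class of any kind can lie outside its margin, often at about 15 kcal/mol.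

Among 69 counted steps of this class the median correction is +16.5 kcal/mol; +15.8 kcal/mol to +17.2 kcal/mol holds four in five; this step's own correction lies at the upper end of that range.

For a further step of the class: add 16.5 kcal/mol to its electronic reaction energy to obtain the one in free energy; margin 0.7 kcal/mol, the greatest distance from the median inside that range; at least four in five of the counted steps lie within it; neither margin says how accurate a reaction energy is at this level: each measures the spread of the correction.

For this step the count of molecules alone leads to -18.0 kcal/mol, the calculation to -18.9 kcal/mol: a gap of 0.9 kcal/mol, inside the count's margin of 2.1 kcal/mol.

The class's rule on this step: -36.1 kcal/mol plus 16.5 kcal/mol gives -19.6 kcal/mol, which lies 0.7 kcal/mol from the computed -18.9 kcal/mol, inside the class's margin of 0.7 kcal/mol; the nearer estimate is the class's.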